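Reading the groups off the drawing, `C/[CH:6]=[C:2](O)\N=[C:3](\N)[O:9]N>>C[CH:6]([O:9]N)[C:2]1(O)N=[C:3]1N`, the starting material is an open chain: C6 carries a methyl group and a hydrogen and is double-bonded to C2, C2 carries a hydroxyl group and a nitrogen, that nitrogen is double-bonded to C3, and C3 carries an amino group and O9, which carries an amino group of its own. The steps of one class all share one pattern of changing bonds between the same elements; in this step a carbon-carbon bond forms, a carbon-oxygen bond forms, a carbon-oxygen bond breaks and a carbon-carbon double bond becomes a single bond; the members are steps that start from one molecule, taken from a public data set and computed anew. Of a structure only the changing bonds, and which of them have an atom in common, decide on membership; 10 non-hydrogen atoms is the largest member's size. C2 and C3 share no bond in the starting material, and the one nitrogen between them is all that links them. Four bonds change, all of them among C2, C3, C6 and O9. C3-C2 forms and C3-O9 breaks. C6-O9 forms and C2-C6 drops to a single bond. At the saddle point these four reacting atoms form a ring of four atoms. New in the product is a ring of three atoms, made of C2, C3 and the nitrogen between them: C2 now bears the hydroxyl group and C6 outside the ring, C3 the amino group alone, and C6 the methyl group, a hydrogen and O9. The geometries come from B3LYP-D3(BJ)/def2-SVP; the barriers, electronic energies in the gas phase, count from the minimum at the reactant end of the path. At M06-2X/def2-TZVP this step's barrier is 93.6 kcal/mol, at ωB97M-V/def2-TZVP 91.3 kcal/mol: a move by -2.3 kcal/mol. The 125 steps of its class computed alike show -2.7 kcal/mol in the median for that change, eight of ten between -3.8 kcal/mol and -1.8 kcal/mol: this step lies inside that span. Add the class's median to a barrier at M06-2X/def2-TZVP: in eight of ten or more of these steps the sum lay within 1.1 kcal/mol of the barrier at ωB97M-V/def2-TZVP; on a next step of the class allow for as much. Taken as it is, this step's barrier at M06-2X/def2-TZVP misses the one at ωB97M-V/def2-TZVP by 2.3 kcal/mol; the class's median added gives a sum of 90.9 kcal/mol, 0.4 kcal/mol away: within the allowance. This step belongs to the 125 steps counted.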